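The ketene `O=[C:7]=[CH:9]Br` carries a bromine and a hydrogen on its terminal carbon C9, which is doubly bonded to the central carbon C7, and C7 bears the ketene oxygen. The aldehyde `[O:6]=[CH:3]c1cccc([N+](=O)[O-])c1` has its carbonyl carbon C3 doubly bonded to O6, and C3 is attached directly to a benzene ring with a nitro group in the meta position. With the atoms labelled, the change reads `O=[C:7]=[CH:9]Br.O=[N+]([O-])c1cccc([CH:3]=[O:6])c1>>O=[N+]([O-])c1cccc([C@@H:3]2[C@H:9](Br)[C:7](=O)[O:6]2)c1`. Two bonds form: C9-C3 joins the terminal ketene carbon to the aldehyde carbon, and C7-O6 joins the central ketene carbon to the aldehyde oxygen. C9-C7 drops to a single bond, and C3-O6 drops to a single bond. The drawn product is a four-membered lactone ring. In that product C3 carries the aryl ring and a hydrogen, and C9 carries the bromine and a hydrogen. Both paths change exactly these bonds. They part at the product: the cis lactone `O=[C:7]1[O:6][C@H:3](c2cccc([N+](=O)[O-])c2)[C@@H:9]1Br` on one path and the trans lactone `O=[C:7]1[O:6][C@@H:3](c2cccc([N+](=O)[O-])c2)[C@@H:9]1Br` on the other. The two rings differ in the relative arrangement of the bromine on C9 and the aryl ring on C3.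

From these structures the forecaster pictured the aldehyde approaching roughly perpendicular to the ketene with its aryl group over C9. The bromine could then turn toward that aryl group for the cis lactone or away from it for the trans lactone. The forecaster reasoned that an inward bromine would line up with the partly positive C3 and that the aryl ring would stack over the new carbon-carbon bond. It reasoned that an outward bromine would press against the ketene oxygen. It judged that a single atom on a long bond would suffer only a small penalty in the inward position. The forecaster expected that the cis lactone path would have the lower barrier, and it guessed a definite size for the gap between the two.

Unless something else is named, an energy here is an electronic energy at ωB97M-V/def2-TZVP on geometries from B3LYP-D3(BJ)/def2-SVP in the gas phase, and a barrier is counted from the separated molecules. The blind forecast that the cis lactone path would have the lower barrier does not hold: the barrier in electronic energy above the separated molecules at ωB97M-V/def2-TZVP//B3LYP-D3(BJ)/def2-SVP in the gas phase on the cis lactone path, 20.3 kcal/mol, is higher than that on the trans lactone path, 18.7 kcal/mol. On the size of the gap, the blind forecast of 1.5 kcal/mol for the gap by which the cis lactone path would lie below the other, both barriers taken in electronic energy above the separated molecules at ωB97M-V/def2-TZVP//B3LYP-D3(BJ)/def2-SVP in the gas phase, came out 3.1 kcal/mol too large. The trans lactone path is favoured over the cis lactone path, of the paths computed, and the barrier in electronic energy above the separated molecules at ωB97M-V/def2-TZVP//B3LYP-D3(BJ)/def2-SVP in the gas phase of the trans lactone path lies 1.6 kcal/mol below that of the cis lactone path. Turning from the barriers to the two rings themselves, the reaction energy in electronic energy between the separate, relaxed molecules of the two sides at ωB97M-V/def2-TZVP//B3LYP-D3(BJ)/def2-SVP in the gas phase on the cis lactone path, -33.2 kcal/mol, and that on the trans lactone path, -33.2 kcal/mol, are about the same. In the geometry calculation itself, the barrier in electronic energy above the separated molecules at B3LYP-D3(BJ)/def2-SVP in the gas phase on the cis lactone path, 14.5 kcal/mol, is higher than that on the trans lactone path, 12.1 kcal/mol.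

The transition states come next. The charges are IAO charges and the bond orders are of Wiberg's kind, in the IAO basis, at B3LYP-D3(BJ)/def2-SVP. The transition state is early in both paths, and the two paths are about the same in the share of its change in bond order that C9-C3 has made and the charge on C7, all at the transition state. The bond to look at now is C7-O6. The share of its change in bond order that C7-O6 has made at the transition state of the cis lactone path, 47%, is smaller than that at the transition state of the trans lactone path, 53%. Within the trans lactone path the two forming bonds can be set side by side: at the transition state of the trans lactone path, C7-O6 is further along than C9-C3. At the terminal ketene carbon, the charge on C9 at the transition state of the trans lactone path, -0.40 e, is more negative than that at the transition state of the cis lactone path, -0.37 e. At the aldehyde oxygen, the charge on O6 at the transition state of the cis lactone path, -0.38 e, is more negative than that at the transition state of the trans lactone path, -0.32 e. Does the charge on O6 at the transition state go along with the barrier here?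

In this pair the lower barrier in electronic energy above the separated molecules at ωB97M-V/def2-TZVP//B3LYP-D3(BJ)/def2-SVP in the gas phase goes with the less negative charge on O6 at the transition state.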